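`CO[c:8]1o[cH:3][cH:9][cH:1]1.C/[N:2]=[CH:6]/c1ccoc1`

How high is the barrier of this step, and how much does the number depend on the level of theory you ask?

Let us begin with the structures. One partner is a furan ring with a methoxy group on C8. C8 is bonded to the ring oxygen and to C1, while C3, the carbon on the other side of that oxygen, carries a hydrogen. The other partner holds a carbon-nitrogen double bond, C6-N2. A methyl group sits on N2, and C6 bears a hydrogen and a second furan ring, whose own bonds stay as they are in the drawing.

Here is the step as drawn: `CO[c:8]1o[cH:3][cH:9][cH:1]1.C/[N:2]=[CH:6]/c1ccoc1>>CO[C@:8]12O[C@H:3]([CH:9]=[CH:1]1)[N:2](C)[C@H:6]2c1ccoc1`.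

The step drawn here, read from left to right, is a hetero-Diels-Alder reaction of a diene with a heterodienophile.

Compare the two sides, atom by atom. Two new bonds form, C8-C6 and C3-N2. C6-N2 drops to a single bond, and C1-C9 rises to a double bond. In the product, the old ring oxygen bridges C8 and C3. At the saddle point, the reacting atoms form a ring of six atoms, and the transition state is exo.

The saddle point and the minima on both sides were optimised at B3LYP-D3(BJ)/def2-SVP. Every other level here is a single point on those geometries. Two questions are open: how high is the barrier at the level of the geometry, and what number does each other level give for this one saddle point?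

Energies are given in electronic energy at B3LYP-D3(BJ)/def2-SVP in the gas phase and a barrier is counted from the separated molecules, unless something else is named. For the step itself, the calculation starts from a 24.1 kcal/mol barrier at B3LYP-D3(BJ)/def2-SVP in the gas phase, in electronic energy, above the separated molecules. Across the whole step there is a 1.1 kcal/mol reaction energy at B3LYP-D3(BJ)/def2-SVP in the gas phase, in electronic energy, between the separate, relaxed molecules of the two sides.

What does PBE0-D3(BJ)/def2-TZVP give? This saddle point carries a 25.0 kcal/mol barrier at PBE0-D3(BJ)/def2-TZVP//B3LYP-D3(BJ)/def2-SVP in the gas phase, in electronic energy, above the separated molecules. Across the step, the same level has a -2.2 kcal/mol reaction energy at PBE0-D3(BJ)/def2-TZVP//B3LYP-D3(BJ)/def2-SVP in the gas phase, in electronic energy, between the separate, relaxed molecules of the two sides. Set against the starting level, from B3LYP-D3(BJ)/def2-SVP to PBE0-D3(BJ)/def2-TZVP//B3LYP-D3(BJ)/def2-SVP the barrier, counted from the separated molecules, moves by 0.9 kcal/mol: the two values count as about the same; both barriers are in electronic energy in the gas phase.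

Now keep that basis set and change the method: what comes from M06-2X/def2-TZVP? Here the calculation has a 28.8 kcal/mol barrier at M06-2X/def2-TZVP//B3LYP-D3(BJ)/def2-SVP in the gas phase, in electronic energy, above the separated molecules. The step as a whole comes with a 0.6 kcal/mol reaction energy at M06-2X/def2-TZVP//B3LYP-D3(BJ)/def2-SVP in the gas phase, in electronic energy, between the separate, relaxed molecules of the two sides. As for the shift, from B3LYP-D3(BJ)/def2-SVP to M06-2X/def2-TZVP//B3LYP-D3(BJ)/def2-SVP the barrier, counted from the separated molecules, rises by 4.7 kcal/mol; both barriers are in electronic energy in the gas phase.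

And what does ωB97X-D/6-311+G(d,p) give, with its other basis set? On the same geometries we find a 28.9 kcal/mol barrier at ωB97X-D/6-311+G(d,p)//B3LYP-D3(BJ)/def2-SVP in the gas phase, in electronic energy, above the separated molecules. For the two sides of the step, there is a -2.3 kcal/mol reaction energy at ωB97X-D/6-311+G(d,p)//B3LYP-D3(BJ)/def2-SVP in the gas phase, in electronic energy, between the separate, relaxed molecules of the two sides. Finally, from B3LYP-D3(BJ)/def2-SVP to ωB97X-D/6-311+G(d,p)//B3LYP-D3(BJ)/def2-SVP the barrier, counted from the separated molecules, rises by 4.8 kcal/mol; both barriers are in electronic energy in the gas phase. Outside that comparison, ωB97M-V/def2-TZVP, which benchmarks usually find more accurate, gives this step a barrier of 28.7 kcal/mol and a reaction energy of -3.4 kcal/mol on the same geometries. Whether the step is uphill or downhill therefore depends on the level.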